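What did the forecaster have in hand? It had the reaction as drawn, `COC(=O)[C:6]1=[C:5](c2ccccc2)[CH2:4][S:8](=O)(=O)[CH2:1]1>>COC(=O)[C:6]([C:5](c1ccccc1)=[CH2:4])=[CH2:1].O=[S:8]=O`, with the two breaking bonds marked, along with the level and the medium. It had no energy and no distance from the calculation.

The step drawn here, read from left to right, is a cheletropic loss of sulfur dioxide from a 3-sulfolene to a diene.

What can be read off the drawing alone? The reactant is a five-membered ring. Its sulfur S8 bears two oxygens and is bonded to the methylene carbons C1 and C4. C5 carries the phenyl group and C6 the ester group, and the ring double bond joins these two carbons. Two bonds break, C4-S8 and C1-S8. C5-C6 drops to a single bond, and C4-C5 and C6-C1 each rise to a double bond, which leaves C1 and C4 as the methylene ends of the diene.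

From there on, everything is judgement. The forecaster reasoned that both carbon-sulfur bonds would break in one concerted motion. It reasoned that this ring should need strong heating to lose its sulfur dioxide, and that the conjugating phenyl and ester groups should lower the barrier only slightly. The forecaster thought that both bonds should be clearly stretched at the saddle point. The forecaster judged that C4-S8 should stretch slightly further than C1-S8, on the mistaken premise that a phenyl group should spread developing electron density better than an ester group; in fact the ester is the better π acceptor, and density at C4 would spread to C6, not into the phenyl. The forecaster concluded that the transition state should be central, roughly midway along the path.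

A sceptic begins by asking what each of these claims needs before it can be tested. The height of the climb needs a stated convention: what follows is electronic energy at ωB97M-V/def2-TZVP on geometries from B3LYP-D3(BJ)/def2-SVP in the gas phase wherever nothing else is named, with each barrier counted from the minimum at the reactant end of the path. It also needs a real saddle point to climb to. The optimised structure has a single imaginary frequency of 323i cm-1. How high, then, is that pass? The step has to clear a barrier of 33.5 kcal/mol in electronic energy above the minimum at the reactant end of the path at ωB97M-V/def2-TZVP//B3LYP-D3(BJ)/def2-SVP in the gas phase. The blind forecast of 31.0 kcal/mol for the barrier in electronic energy above the minimum at the reactant end of the path at ωB97M-V/def2-TZVP//B3LYP-D3(BJ)/def2-SVP in the gas phase lies 2.5 kcal/mol under the calculated value.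

And how do the two ends of the path compare with each other? The calculation has a reaction energy in electronic energy between the minima at the two ends of the path at ωB97M-V/def2-TZVP//B3LYP-D3(BJ)/def2-SVP in the gas phase that comes to 12.2 kcal/mol.

Now the geometry, one bond at a time. What does the bond beside the phenyl-bearing carbon do? The ring begins with a C4-S8 distance of 1.84 Å at the reactant end of the path, and the saddle point has a C4-S8 distance of 2.27 Å at the transition state. The forecast of 2.38 Å for C4-S8 is 0.11 Å longer than the calculated value and counts as a hit.

What of the bond on the ester side of the ring? The computed path begins with a C1-S8 distance of 1.83 Å at the reactant end of the path and arrives at a C1-S8 distance of 2.37 Å at the transition state. On this second bond, the forecast of 2.30 Å for C1-S8 is 0.07 Å shorter than the calculated value and counts as a hit. C4-S8 at the transition state, 2.27 Å, is shorter than C1-S8, 2.37 Å. The guess that C4-S8 would stretch slightly further than C1-S8 does not hold.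

A distance alone leaves open how much of a bond has gone, so a second measure is needed. The charges are IAO charges and the bond orders are of Wiberg's kind, in the IAO basis, at B3LYP-D3(BJ)/def2-SVP. The saddle point has a C4-S8 bond order of 0.36 at the transition state and a C1-S8 bond order of 0.32. The carbon frame at the transition state shows a C4-C5 bond order of 1.36, a C6-C1 bond order of 1.39 and a C5-C6 bond order of 1.37.

Does the sulfur itself register the change? It starts with a charge of 1.93 e on S8 at the reactant end of the path, and the saddle point has a charge of 1.52 e on S8 at the transition state.

Do the two breaking bonds really move as a pair? Along the path the bonds change in one stage, and along the path C1-S8 and C4-S8 change together. In the motion across the pass, of the stretching of the two breaking bonds in the imaginary mode, C4-S8 makes up 51%. The calculation assigns a synchronicity of 0.97 at the transition state.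

One question remains: where along the path does the saddle point stand? C4-S8 has covered 55% of the way to its product bond order at the transition state, and C1-S8 has covered 58% of the way to its product bond order. C1-S8 and C4-S8 are about equally far along at the transition state. The two breaking bonds have made 56% of their change in bond order on average at the transition state. The blind forecast that the transition state would be central holds: the saddle point is central.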